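Two bonds have to be made in `CC(=O)[C:9]#[N+:1][S-:3].C[C:8](c1cccs1)=[O:6]>>CC(=O)[C:9]1=[N:1][S:3][C@@:8](C)(c2cccs2)[O:6]1`: C9-O6 and S3-C8. And which have to be broken? Look at the drawing and you will see that nothing comes apart entirely. O6-C8 drops to a single bond, and C9-N1, a triple bond on the left, stands as a double bond on the right. As drawn, from left to right, this step is a 1,3-dipolar cycloaddition of a nitrile sulfide to a carbonyl group.

Now walk round the new ring. What do you meet? C9, N1, S3, C8, O6 and back to C9, a five-membered ring. The acetyl group stays on C9, and the methyl and thienyl groups stay on C8, which ends up bound to both S3 and O6. On the left, N1 carries the positive formal charge and S3 the negative one; on the right, neither atom carries a formal charge.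

Where was the geometry found? The saddle point and the minima on both sides were optimised at B3LYP-D3(BJ)/def2-SVP, and every other level you meet today is a single point on those optimised structures. That leaves you some open questions. How high is the barrier at the geometry's own level, what energy separates the two sides, and how far do these numbers differ from level to level?

Here the level is B3LYP-D3(BJ)/def2-SVP in the gas phase, energies are told in electronic energy and a barrier is measured from the separated molecules, save where something else is named. The calculation finds a barrier of 2.8 kcal/mol in electronic energy above the separated molecules at B3LYP-D3(BJ)/def2-SVP in the gas phase. The step as a whole comes with a -27.7 kcal/mol reaction energy in electronic energy between the separate, relaxed molecules of the two sides at B3LYP-D3(BJ)/def2-SVP in the gas phase.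

What happens if you keep the functional and change the basis set? The saddle point then carries a barrier of 3.8 kcal/mol in electronic energy above the separated molecules at B3LYP-D3(BJ)/6-31G(d)//B3LYP-D3(BJ)/def2-SVP in the gas phase. For the whole step, you now have a -27.4 kcal/mol reaction energy in electronic energy between the separate, relaxed molecules of the two sides at B3LYP-D3(BJ)/6-31G(d)//B3LYP-D3(BJ)/def2-SVP in the gas phase.

Next, change the functional and the basis set at once. Here the saddle point carries a barrier of 9.5 kcal/mol in electronic energy above the separated molecules at M06-2X/def2-TZVP//B3LYP-D3(BJ)/def2-SVP in the gas phase. The step as a whole comes with a -31.9 kcal/mol reaction energy in electronic energy between the separate, relaxed molecules of the two sides at M06-2X/def2-TZVP//B3LYP-D3(BJ)/def2-SVP in the gas phase. And the shift against the geometry's own level? In electronic energy in the gas phase, the change from B3LYP-D3(BJ)/def2-SVP to M06-2X/def2-TZVP//B3LYP-D3(BJ)/def2-SVP raises the barrier, counted from the separated molecules, by 6.7 kcal/mol.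

The last level keeps that basis set and changes the functional once more. The saddle point carries a barrier of 7.4 kcal/mol in electronic energy above the separated molecules at ωB97M-V/def2-TZVP//B3LYP-D3(BJ)/def2-SVP in the gas phase. For the whole step, you have a -36.3 kcal/mol reaction energy in electronic energy between the separate, relaxed molecules of the two sides at ωB97M-V/def2-TZVP//B3LYP-D3(BJ)/def2-SVP in the gas phase. What is the shift this time? In electronic energy in the gas phase, the change from B3LYP-D3(BJ)/def2-SVP to ωB97M-V/def2-TZVP//B3LYP-D3(BJ)/def2-SVP raises the barrier, counted from the separated molecules, by 4.6 kcal/mol.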